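Start with the groups around the reacting atoms, as you see them drawn here: `CCC(=O)C[CH2:1][C:8](C)(C)[S@@:5](C)=[O:7]>>CCC(=O)C[CH:1]=[C:8](C)C.C[S:5][OH:7]`. The step drawn here, read from left to right, is a sulfoxide syn elimination.

What sits on C8? Two methyl groups, the sulfur S5 and the neighbour C1: four partners, and none of them is a hydrogen. And on C1? Two hydrogens, one of them named H1, along with C8 and a methylene group that links C1 to the ketone carbonyl, whose other side carries an ethyl group. S5 carries a methyl group and O7, drawn with a double bond to that oxygen, and the drawing gives this sulfur a defined configuration.

Now, what do you find on the right? Two molecules. One is `CCC(=O)C[CH:1]=[C:8](C)C`, an open-chain ketone with a carbon-carbon double bond at the end of its chain, and C8 there holds two methyl groups. The other is `C[S:5][OH:7]`, a small molecule in which S5 holds a methyl group and O7, and O7 holds the former H1.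

Which bonds are gone? C1-H1 breaks, and C8-S5 breaks. Which are new? O7-H1 forms: H1 passes from C1 to O7. C1-C8 rises to a double bond, and S5-O7 drops to a single bond.

The geometries come from B3LYP-D3(BJ)/def2-SVP and stay the same at both levels; electronic energies in the gas phase are used throughout; by reaction energy is meant the difference between the separate, relaxed molecules of the two sides. For this step the calculation gives a reaction energy of 13.1 kcal/mol at B3LYP-D3(BJ)/def2-SVP and of 17.9 kcal/mol at ωB97M-V/def2-TZVP: a shift of +4.8 kcal/mol. Within the class, over 87 counted steps, the shift has a median of +6.2 kcal/mol, eight of ten from +4.6 kcal/mol to +7.3 kcal/mol; this step, one of those counted, lies inside that span. For a further step of this class, add 6.2 kcal/mol to the value at B3LYP-D3(BJ)/def2-SVP, and the result estimates its reaction energy at ωB97M-V/def2-TZVP, with a margin of 1.6 kcal/mol (how far the span above reaches from its median); the margin tells how well the one level can stand in for the other in this class, not how accurate either is. On this step: 13.1 kcal/mol plus 6.2 kcal/mol gives 19.3 kcal/mol, against 17.9 kcal/mol at ωB97M-V/def2-TZVP, 1.4 kcal/mol away, inside the margin.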